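A: On seeing `C=C[C:3](=[O:1])[CH:4](N)[C:8](C)(C)C` beside `C=CC1(C(C)(C)C)OC1N`, the forecaster thought of a shift of the tertiary alkyl group paired with a ring closure. The forecaster reasoned that a carbonyl double bond would be given up for a three-membered ring. It reasoned that the product should therefore lie above the reactant.

B: What did it make of that for the saddle point?

A: The forecaster concluded that the transition state would be late. It expected the barrier to be large as well.

B: Let me read the drawing myself. In the reactant C8 is bonded to C4, and C4 carries the amino group. C3 is the carbonyl carbon, it carries the vinyl group, and O1 is its oxygen. In the product C8-C3 is a new bond, C4-O1 closes the three-membered ring, and C8-C4 is lost. Did the substituents enter the reasoning?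

A: They did. The forecaster argued that the three methyl groups on C8 would make the bridged arrangement costly. It thought the amino group could feed electrons toward C4 as the alkyl group leaves, and that this would ease the barrier somewhat. The forecaster inferred that the closure by oxygen would then be less needed, so it expected C4-O1 to be long but engaged. For C8-C4 it expected a bond already stretched.

B: Then the geometry of the saddle point. The four reacting atoms form a ring there. What are the distances?

A: The calculation gives 1.91 Å for C8-C3 and 2.29 Å for C4-O1 and 2.47 Å for C8-C4 at the transition state.

B: And how far has each bond changed in that picture? Say what the measure is.

A: Here by bond order is meant the Wiberg bond order in the IAO basis, by charge the IAO charge, at B3LYP-D3(BJ)/def2-SVP on the data set's geometries. On the breaking bond: C8-C4 has made 87% of its change in bond order at the transition state. On the two forming bonds: C8-C3 has made 57% of its change in bond order, and C4-O1 has made 12% of its change in bond order.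

B: The average over the three?

A: By the calculation, the three forming and breaking bonds have made 52% of their change in bond order on average.

B: What about the carbonyl bond and its oxygen?

A: The calculation gives C3-O1 with a bond order of 1.28, and O1 with a charge of -0.68 e.

B: Now the energies. Give the convention before any number.

A: The convention is this: unless something else is named, an energy here is an electronic energy at B3LYP-D3/TZVP in the gas phase, and a barrier is counted from the reactant as the data set optimised it on its own. The RGD1 data set reports no path followed from this saddle point at a DFT level; it assigned the saddle point to this reaction with a trained classifier; the energies, at B3LYP-D3/TZVP, are the set's own, and the bond orders and charges are ours, at B3LYP-D3(BJ)/def2-SVP on the set's geometries.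

B: How high is the barrier?

A: The calculation gives a barrier in electronic energy at B3LYP-D3/TZVP in the gas phase (above the reactant as the data set optimised it on its own) that comes to 58.8 kcal/mol.

B: And the two sides against each other?

A: The calculation gives a reaction energy of 20.3 kcal/mol in electronic energy at B3LYP-D3/TZVP in the gas phase (between the molecules of the two sides, each as the data set optimised it on its own).

B: The way back?

A: For that direction the calculation gives a 38.5 kcal/mol reverse barrier in electronic energy at B3LYP-D3/TZVP in the gas phase (above the product as the data set optimised it on its own).

B: Then the verdicts, item by item. The barrier?

A: On the barrier: the blind forecast of 55.0 kcal/mol for the barrier in electronic energy at B3LYP-D3/TZVP in the gas phase (above the reactant as the data set optimised it on its own) lies 3.8 kcal/mol under the calculated value.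

B: The position of the saddle point?

A: On its position: the blind forecast that the transition state would be late does not hold: the transition state is central.

B: The ring-closing distance?

A: On the bond from oxygen: the blind forecast of 1.95 Å for C4-O1 at the transition state is 0.34 Å shorter than the calculated value.

B: And the breaking bond?

A: On the breaking carbon-carbon bond: the forecast of 2.05 Å for C8-C4 is 0.42 Å shorter than the calculated value.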